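Question: for the rearrangement `C/[C:6](N)=[CH:4]/[C@@H:7](C)[C:9](=O)O>>C[C@:6]1(N)[C@@H:4]([C:9](=O)O)[C@@H:7]1C`, describe the step from its structures and state what barrier each level of theory gives for the saddle point.

Answer. The bonds change within a ring of four reacting atoms at the saddle point: C6, C4, C7 and C9. In the reactant `C/[C:6](N)=[CH:4]/[C@@H:7](C)[C:9](=O)O`, C6 carries a methyl and an amino group and is doubly bonded to C4. C4 is singly bonded to C7, and C7 carries a methyl group and the carboxyl carbon C9. In the product `C[C@:6]1(N)[C@@H:4]([C:9](=O)O)[C@@H:7]1C`, C6, C4 and C7 make up a three-membered carbocycle, and the carboxyl group stands on C4.

Reading one structure against the other names the changes. C7-C6 forms and closes the carbocycle. C9-C4 forms, while C7-C9 breaks, so the carboxyl group moves from C7 to its neighbour C4. C6-C4 drops to a single bond. The link between C4 and C7 is single on both sides of the arrow.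

The step thus gives up a carbon-carbon double bond and shifts a carboxyl group across one carbon-carbon bond. How high is the saddle point above the reactant? What does each of the other levels give on the same set of optimised structures? How does the energy of the product compare with that of the reactant?

A convention comes before the energies: the level is B3LYP-D3(BJ)/def2-SVP in the gas phase and the energies are given in electronic energy, unless something else is named; a barrier is counted from the minimum at the reactant end of the path.

For the barriers, on the geometries optimised at B3LYP-D3(BJ)/def2-SVP, the saddle point's and those of the minima on both sides, the barrier in electronic energy above the minimum at the reactant end of the path in the gas phase comes to 69.5 kcal/mol at B3LYP-D3(BJ)/def2-SVP, 70.5 kcal/mol at M06-2X/def2-TZVP and 71.6 kcal/mol at ωB97M-V/def2-TZVP.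

The reaction energies are taken in the same order of levels. The geometry's own level yields a 12.8 kcal/mol reaction energy in electronic energy between the minima at the two ends of the path at B3LYP-D3(BJ)/def2-SVP in the gas phase. Next comes a 10.3 kcal/mol reaction energy in electronic energy between the minima at the two ends of the path at M06-2X/def2-TZVP//B3LYP-D3(BJ)/def2-SVP in the gas phase. The third value is an 11.2 kcal/mol reaction energy in electronic energy between the minima at the two ends of the path at ωB97M-V/def2-TZVP//B3LYP-D3(BJ)/def2-SVP in the gas phase.

As for the shift against the geometry's own level, going from B3LYP-D3(BJ)/def2-SVP to ωB97M-V/def2-TZVP//B3LYP-D3(BJ)/def2-SVP, in electronic energy in the gas phase, raises the barrier, counted from the minimum at the reactant end of the path, by 2.0 kcal/mol.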